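The forecaster saw the drawn structures, the bonds that change, the level, the medium and what was asked. It saw no number of the calculation. I begin where it began, with the drawing: `c1c(ccc(S(=O)(O[c:1]2[cH:5][cH:7]cc(c2)C)=O)c1)N1C(=O)N(C)CC1.[CH3:8]>>N1(CCN(C1=O)c1ccc(S(=O)(O[C:1]2[C@H:5]([CH3:8])[CH:7]=CC(C)=C2)=O)cc1)C`.

What happens here is an addition of a small carbon radical to a ring carbon of a six-membered aromatic ring.

I read the atoms before anything else. C8 is the carbon of the methyl radical. C5 is a ring carbon with one hydrogen, and it sits between C1 and C7. C1 bears an oxygen linked to the sulfonyl sulfur. In the product C5 keeps its hydrogen and gains C8. C5-C8 is the one bond that forms. C5-C1 and C7-C5 each drop to a single bond in the drawn product. I commit to that reading and move on.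

Now the forecaster's reasoning. The forecaster reasoned that much of the ring's delocalisation would have to be disrupted before the new bond gave much back. That should mean a real barrier. The forecaster pictured an early to middling transition state, so the forming bond should stay long. It reasoned that the oxygen on C1 could offer some stabilisation through its lone pair. It thought the weakly nucleophilic radical would gain slightly from polar help by the sulfonate group. The ring methyl group should add a slight stabilisation too. The forecaster reasoned from methyl addition to plain benzene and expected these small effects to trim that barrier somewhat.

Next I need energies. Gas-phase electronic energy is meant, counted from the separated molecules. Behind the coordinates and energies stands OrbMol v2, a neural network potential.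

I take the two sides of the step together and write down a -17.6 kcal/mol reaction energy between the separated, relaxed molecules of both sides.

The climb comes next. For the transition state I record a barrier that comes to 8.1 kcal/mol; the blind guess of 8.0 kcal/mol for the barrier lay 0.1 kcal/mol too low. A single initial conformer lies behind the barrier.

Now the geometry, one bond at a time. I begin with the ring bonds around C5. On the C1 side I write down C5-C1 at 1.38 Å at the reactant end, C5-C1 at 1.40 Å at the transition state and C5-C1 at 1.49 Å at the path's end. On the C7 side I write down C7-C5 at 1.39 Å at the reactant end of the path, C7-C5 at 1.41 Å at the transition state and C7-C5 at 1.50 Å at the product end.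

One bond remains, the new one. The product has C5-C8 at 1.54 Å in the path's last minimum. The optimised transition state has a C5-C8 length of 2.18 Å at the saddle. The guess of 2.28 Å for C5-C8 turned out 0.10 Å too long. The potential was fitted to ωB97M-V in def2-TZVPD. The energy of the separated reactants was raised by four tenths of a kcal/mol, to match DFT on like steps.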